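What does this step cost, `c1(/C=N/CN[C@@H](C)c2ccc3ncccc3c2)c[n:5]c2[nH]ccc2c1.C[CH2:8][Br:6]>>c12cc[nH]c1[n+:5](cc(c2)/C=N/CN[C@@H](C)c1ccc2ncccc2c1)[CH2:8]C.[Br-:6]`, and what do its two changing bonds look like at the transition state?

On seeing these structures, the forecaster thought of two neutral molecules becoming a charge-separated pair. The change drawn is an SN2 attack on an alkyl halide by a pyridine-type nitrogen. In the drawn product N5 bears an ethyl group and a formal positive charge, and Br6 stands alone as bromide. So there are two bonds to ask about: N5-C8 forms and C8-Br6 breaks.

The forecaster reasoned that nothing around the two molecules would stabilise the developing charges, so the transition state should be late. The forecaster thought N5 a fairly good nucleophile because the fused pyrrole ring should push electron density into the pyridine ring. The large substrate should also help to carry the positive charge. The imine substituent should withdraw mildly and offset this only slightly. The forecaster pictured bromide leaning toward the polarised hydrogen on the neighbouring pyrrole nitrogen, which should lower the barrier somewhat. It argued that the methyl group on C8 would get in the way at the backside and raise the barrier. The forecaster assumed that bringing two separated molecules together would add a further free-energy cost on top of the electronic barrier. For the geometry, a late transition state would mean a strongly stretched C8-Br6 and an N5-C8 bond well developed but longer than in the product.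

Now let us turn to the calculation. The origin of both geometries and energies is a neural network potential named OrbMol v2. Barriers count from the isolated molecules, in gas-phase free energy (low modes treated after Grimme, 298 K, 1 atm), save where noted.

How high is the climb, then? For this step the computation gives a barrier of 38.1 kcal/mol. The blind forecast of 33.0 kcal/mol for the barrier lies 5.1 kcal/mol under the calculated value. The path started from a single starting conformer.

What about the bonds on either side of the saddle point? The bromoethane of the reactant side shows a C8-Br6 distance of 1.96 Å at the path's start, and the product shows an N5-C8 distance of 1.48 Å at the path's end.

How far have the two bonds changed at the saddle point? GFN2-xTB provided charges and Wiberg bond orders. The saddle point shows an N5-C8 bond order of 0.36 at the transition state and a C8-Br6 bond order of 0.52. Its computed structure has a C8-Br6 separation of 2.52 Å at the transition state. The forecast of 2.55 Å for C8-Br6 is 0.03 Å longer than the calculated value. For the forming bond, the same structure has an N5-C8 length of 1.96 Å in the transition structure. The forecast of 2.05 Å for N5-C8 is 0.09 Å longer than the calculated value. The potential imitates ωB97M-V with def2-TZVPD.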